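Start with what hangs on the atoms that react. The step as drawn is `C=C[C:3](C(=O)OC)=[N+:1]=[N-:5].C[C:9]#[C:4]C(F)(F)F>>C=C[C@@:3]1(C(=O)OC)[N:1]=[N:5][C:4](C(F)(F)F)=[C:9]1C`. The diazo carbon C3 carries a vinyl group and the methyl ester group. On the alkyne, C4 carries the trifluoromethyl group and C9 carries a methyl group. Two bonds form, C3-C9 and N5-C4, and the product holds a ring of five atoms: C3, N1, N5, C4 and C9. C3-N1 drops to a single bond, and C4-C9 drops from a triple to a double bond. The step drawn here, read from left to right, is a 1,3-dipolar cycloaddition of a diazo compound to an alkyne.

A chemist deciding whether to try this wants one figure for the barrier, and the calculation has several for the same saddle point. Which kind of energy is being quoted? From which starting point is it counted? How far do those choices move the figure? The transition state has the ester carbonyl group s-trans to the reacting C3-N1 double bond, and its reacting atoms form a ring of five atoms.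

The setting, unless another is named: electronic energy, ωB97M-V/def2-TZVP//B3LYP-D3(BJ)/def2-SVP, the gas phase, with a barrier measured from the separated molecules. In that setting the calculation finds a barrier that comes to 17.8 kcal/mol in electronic energy above the separated molecules at ωB97M-V/def2-TZVP//B3LYP-D3(BJ)/def2-SVP in the gas phase. That is the bare figure, and the corrections come on one at a time. Next on the ladder comes a barrier that comes to 18.6 kcal/mol in electronic energy with zero-point energy above the separated molecules at ωB97M-V/def2-TZVP//B3LYP-D3(BJ)/def2-SVP in the gas phase. The rung after that carries a barrier that comes to 18.2 kcal/mol in enthalpy above the separated molecules at ωB97M-V/def2-TZVP//B3LYP-D3(BJ)/def2-SVP in the gas phase.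

The next quantity is the one a rate goes by: the work, per mole at a set temperature, of lifting the starting molecules to the saddle point. Its plain form comes out as a barrier that comes to 31.0 kcal/mol in free energy (harmonic, 1 atm) above the separated molecules at ωB97M-V/def2-TZVP//B3LYP-D3(BJ)/def2-SVP in the gas phase. Two details of that number remain open. The low-mode treatment gives a barrier that comes to 32.1 kcal/mol in free energy (low modes after Grimme, 1 atm) above the separated molecules at ωB97M-V/def2-TZVP//B3LYP-D3(BJ)/def2-SVP in the gas phase. The standard state is the other switch, and the low-mode value there is a barrier that comes to 30.2 kcal/mol in free energy (low modes after Grimme, 1 M) above the separated molecules at ωB97M-V/def2-TZVP//B3LYP-D3(BJ)/def2-SVP in the gas phase. The harmonic value at that standard state is a barrier that comes to 29.1 kcal/mol in free energy (harmonic, 1 M) above the separated molecules at ωB97M-V/def2-TZVP//B3LYP-D3(BJ)/def2-SVP in the gas phase.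

Every figure up to here starts from the separated molecules. The two partners also sit together in a complex at the reactant end of the path, a minimum of its own, and the count can start there. That zero gives a barrier that comes to 25.0 kcal/mol in electronic energy above the complex of the two partners at ωB97M-V/def2-TZVP//B3LYP-D3(BJ)/def2-SVP in the gas phase. On the low-mode footing, the same zero gives a barrier that comes to 26.6 kcal/mol in free energy (low modes after Grimme, 1 M) above the complex of the two partners at ωB97M-V/def2-TZVP//B3LYP-D3(BJ)/def2-SVP in the gas phase.

How far apart do the two zeros lie at the level used for the geometries? Counted from the complex of the two partners the barrier in electronic energy at B3LYP-D3(BJ)/def2-SVP in the gas phase is 9.9 kcal/mol higher than counted from the separated molecules. The depth of the complex is no sharp number here: in a double-zeta basis close partners borrow each other's basis functions, and that lowers both the complex and the transition state by a few kcal/mol against the separated molecules.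

Where does the step lead? The step shows a reaction energy that comes to -37.0 kcal/mol in electronic energy between the minima at the two ends of the path at ωB97M-V/def2-TZVP//B3LYP-D3(BJ)/def2-SVP in the gas phase. The step also shows a reaction energy that comes to -30.2 kcal/mol in electronic energy between the minima at the two ends of the path at B3LYP-D3(BJ)/def2-SVP in the gas phase.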